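I start with what is drawn. The reaction is `[CH:1]#[N+:7][CH2-:5].COC[C:8]#[CH:6]>>COC[C:8]1=[CH:6][CH2:5][N:7]=[CH:1]1`. One partner is `[CH:1]#[N+:7][CH2-:5]`. C1 is triple-bonded to N7, N7 is joined to C5, and C5 is a methylene end with the formal minus charge. The other partner is the alkyne `COC[C:8]#[CH:6]`. C6 is its terminal carbon. C8 is its internal carbon, and C8 carries the methoxymethyl group. In the second member the alkyne is `C[Si](C)(C)C[C:8]#[CH:6]`, and C8 carries the (trimethylsilyl)methyl group. That is the one change. It stands directly on C8, an atom that gains a bond. Two bonds must form: C1-C8 and C5-C6. The product `COCC1=CCN=C1` holds a ring of five atoms.

What should the swap do? The forecaster reasoned that neither group would be conjugated with the triple bond. It thought that both would act through the saturated methylene. It pictured C5 as a strong nucleophile. It argued that the methoxymethyl group would pull density from the triple bond. It expected this to make C6 and C8 slightly more electrophilic. It reasoned that the carbon-silicon bond would push density the other way. It judged that the (trimethylsilyl)methyl alkyne would be a worse partner for such a dipole. The forecaster concluded that the methoxymethyl member would have the lower barrier. It guessed the size of the gap as well.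

Unless something else is named, an energy here is an electronic energy at ωB97M-V/def2-TZVP on geometries from B3LYP-D3(BJ)/def2-SVP in the gas phase and a barrier is counted from the separated molecules. On the order of the two members, the blind forecast that the methoxymethyl member would have the lower barrier holds: the barrier in electronic energy above the separated molecules at ωB97M-V/def2-TZVP//B3LYP-D3(BJ)/def2-SVP in the gas phase for the (trimethylsilyl)methyl member, 10.2 kcal/mol, is higher than that for the methoxymethyl member, 6.9 kcal/mol. The blind forecast of 1.5 kcal/mol for the gap by which the methoxymethyl member would lie below the other, both barriers taken in electronic energy above the separated molecules at ωB97M-V/def2-TZVP//B3LYP-D3(BJ)/def2-SVP in the gas phase, came out 1.8 kcal/mol too small, which counts as a hit. Across the swap on C8, the barrier in electronic energy above the separated molecules at ωB97M-V/def2-TZVP//B3LYP-D3(BJ)/def2-SVP in the gas phase of the (trimethylsilyl)methyl member lies 3.3 kcal/mol above that of the methoxymethyl member.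

Now I look at each transition state. The change stands on C8, and C1-C8 is the new bond at C8. I ask about that bond, then about C5-C6, then about how evenly the two change. I need one convention for this: the bond orders are of Wiberg's kind, in the IAO basis, at B3LYP-D3(BJ)/def2-SVP. The two members are about the same in the C1-C8 distance, the C5-C6 distance, the mean share of their change in bond order that the two forming bonds have made and the synchronicity, all at the transition state. For the (trimethylsilyl)methyl member I can put lengths on the two forming bonds: C5-C6 at the transition state of the (trimethylsilyl)methyl member, 2.42 Å, is shorter than C1-C8, 2.47 Å.

Where on the path does the saddle point sit? The transition state is early in both members.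

Where does the step end? The reaction energy in electronic energy between the separate, relaxed molecules of the two sides at ωB97M-V/def2-TZVP//B3LYP-D3(BJ)/def2-SVP in the gas phase for the methoxymethyl member, -96.3 kcal/mol, is lower than that for the (trimethylsilyl)methyl member, -93.7 kcal/mol.

One more pair of barriers remains, from the method that gave the geometries. The barrier in electronic energy above the separated molecules at B3LYP-D3(BJ)/def2-SVP in the gas phase for the methoxymethyl member, 4.7 kcal/mol, is lower than that for the (trimethylsilyl)methyl member, 7.8 kcal/mol.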